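A: Two bonds are drawn to change in `C[C:8]#[N+:10][N-:2][C:6](C1CC1)=[C:5](C)[CH3:9]>>C/[CH:8]=[N:10]/[N:2]=[C:6](/C1CC1)[C:5](C)=[CH2:9]`: H9-C9 breaks and H9-C8 forms.

B: Walk me along the atoms between those two carbons.

A: C9 is a methyl carbon on C5, and C5 is double-bonded to C6. C6 carries the cyclopropyl group and N2. From N2 the chain runs through N10 to C8, which carries its own methyl group. On the left, N10 bears the plus charge and N2 the minus charge.

B: And the bonds along that chain?

A: C9-C5 rises to a double bond. C5-C6 drops to a single bond. C6-N2 rises to a double bond. N10-C8 is drawn triple on the left and double on the right, and the right side shows no formal charges.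

B: What do we call this step, and what must a reader know about it?

A: As drawn, from left to right, this step is a [1,6] shift of hydrogen from a methyl group, cis to the dipole on the far carbon of the vinyl group, to the nitrile carbon of an N-vinyl nitrile imine, giving an azine. This shift is one of two rival steps of this nitrile imine, and this calculation does not show it to beat the other, ring closure to a 4H-pyrazole.

B: Then here are the open questions. How high is the saddle point of this shift? Is that one number, or does it change with the kind of energy we quote?

A: We start from one convention: the setting, unless another is named: electronic energy, ωB97M-V/def2-TZVP//B3LYP-D3(BJ)/def2-SVP, the gas phase, with a barrier measured from the reactant at its lowest located minimum. In the calculation, the shift has a 23.3 kcal/mol barrier above the reactant at its lowest located minimum, in electronic energy at ωB97M-V/def2-TZVP//B3LYP-D3(BJ)/def2-SVP in the gas phase.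

B: That is the bare electronic energy. What happens with the zero-point energy included?

A: The shift then has a 20.8 kcal/mol barrier above the reactant at its lowest located minimum, in electronic energy with zero-point energy at ωB97M-V/def2-TZVP//B3LYP-D3(BJ)/def2-SVP in the gas phase. Beside that figure, going from electronic energy to electronic energy with zero-point energy at B3LYP-D3(BJ)/def2-SVP in the gas phase lowers the barrier, counted from the reactant at its lowest located minimum, by 2.5 kcal/mol.

B: And the next kind along?

A: Here the shift has a 19.9 kcal/mol barrier above the reactant at its lowest located minimum, in enthalpy at ωB97M-V/def2-TZVP//B3LYP-D3(BJ)/def2-SVP in the gas phase. Beside it, going from electronic energy to enthalpy at B3LYP-D3(BJ)/def2-SVP in the gas phase lowers the barrier, counted from the reactant at its lowest located minimum, by 3.4 kcal/mol.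

B: And the free energy, with the harmonic treatment?

A: That treatment gives a 22.3 kcal/mol barrier above the reactant at its lowest located minimum, in free energy (harmonic, 1 atm) at ωB97M-V/def2-TZVP//B3LYP-D3(BJ)/def2-SVP in the gas phase.

B: What changes with the treatment of the low modes?

A: The shift then comes out with a 21.9 kcal/mol barrier above the reactant at its lowest located minimum, in free energy (low modes after Grimme, 1 atm) at ωB97M-V/def2-TZVP//B3LYP-D3(BJ)/def2-SVP in the gas phase. Beside it, going from electronic energy to free energy (low modes after Grimme, 1 atm) at B3LYP-D3(BJ)/def2-SVP in the gas phase lowers the barrier, counted from the reactant at its lowest located minimum, by 1.4 kcal/mol.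

B: That leaves the standard state. What does it fix?

A: A standard state says at which pressure or concentration each species is taken when its free energy is quoted, and for dissolved species that reference is a fixed molarity. On that footing, the harmonic treatment gives a 22.3 kcal/mol barrier above the reactant at its lowest located minimum, in free energy (harmonic, 1 M) at ωB97M-V/def2-TZVP//B3LYP-D3(BJ)/def2-SVP in the gas phase. The treatment after Grimme gives a 21.9 kcal/mol barrier above the reactant at its lowest located minimum, in free energy (low modes after Grimme, 1 M) at ωB97M-V/def2-TZVP//B3LYP-D3(BJ)/def2-SVP in the gas phase. Beside it, going from electronic energy to free energy (low modes after Grimme, 1 M) at B3LYP-D3(BJ)/def2-SVP in the gas phase lowers the barrier, counted from the reactant at its lowest located minimum, by 1.4 kcal/mol.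

B: Where does the step lead once the hydrogen sits on C8?

A: The step has a reaction energy that comes to -29.3 kcal/mol between the minima at the two ends of the path, in electronic energy at ωB97M-V/def2-TZVP//B3LYP-D3(BJ)/def2-SVP in the gas phase. The path has a reaction energy that comes to -23.4 kcal/mol between the minima at the two ends of the path, in electronic energy at B3LYP-D3(BJ)/def2-SVP in the gas phase.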